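Which bonds form and which break? `C1OCC1[CH2:10][OH:8]>>[H][H].C1OCC1[CH:10]=[O:8]` is the first reaction, and we start with its four named atoms. C10-H10 breaks and O8-H8 breaks. H8-H10 forms, and the two hydrogens leave joined to each other. O8-C10 rises to a double bond. Two bonds break and one bond forms, and all of it happens among H10, C10, O8 and H8, the reacting atoms, which form a ring of four atoms at the saddle point.

Let us say what the molecule is. The reactant `C1OCC1[CH2:10][OH:8]` is a primary alcohol. Its carbinol carbon C10 carries two hydrogens, one of them H10, the hydroxyl oxygen O8, and a saturated ring. The ring has four members, three carbons and one oxygen, and the side chain is attached to the ring carbon that has two carbon neighbours in the ring. We leave the ring untouched: it is drawn the same on both sides of the arrow. We count the hydrogens while we are here. The alcohol has four on the two ring methylene groups, one on the ring carbon that bears the side chain, two on C10 and one on O8. What is there at the end and was absent at the start is the aldehyde group of `C1OCC1[CH:10]=[O:8]`, with C10 doubly bonded to O8 and keeping one hydrogen, and a molecule of dihydrogen, `[H][H]`. The hydroxyl group is gone.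

`O=[N:7][NH:11]C[C:12](=O)[NH2:4]>>O=[C:12]1C[NH:11]1.O=[N:7][NH2:4]` is the second reaction. Here N11-C12 forms and N4-N7 forms, and C12-N4 breaks and N11-N7 breaks. Two bonds form and two break, and the reacting atoms N11, C12, N4 and N7 again form a ring of four atoms at the saddle point. The reactant `O=[N:7][NH:11]C[C:12](=O)[NH2:4]` is an open chain. At one end we have a primary amide: the carbonyl carbon C12 bears its oxygen and the amino nitrogen N4 with two hydrogens. A methylene group links C12 to N11. N11 carries one hydrogen and the nitroso group, whose nitrogen is N7. The hydrogen count is two on N4, two on the methylene carbon and one on N11. What the arrow describes is an exchange of partners: N11 gives up N7 and takes C12, N4 gives up C12 and takes N7. The amino group, both hydrogens still on N4, ends up on the nitroso nitrogen in `O=[N:7][NH2:4]`. The rest closes on itself to `O=[C:12]1C[NH:11]1`. That product is a ring of three members, two carbons and one nitrogen, with the carbonyl oxygen outside it. Every hydrogen stays on the atom where it started.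

Now we set the two lines side by side. Each has four reacting atoms that close a ring of four at the saddle point. Each has a carbonyl group among its products; the first reaction makes it from an alcohol, the second reaction has it from the start. They part in several ways. The first reaction is built of carbon, hydrogen and oxygen alone; the second reaction brings in three nitrogens. The first reaction keeps the ring it has; the second reaction builds a ring from an open chain. The reacting atoms of the first reaction are a carbon, an oxygen and two hydrogens; those of the second reaction are one carbon and three nitrogens. Reading the labels across both lines, in the first reaction a hydrogen is among the atoms whose bonds form or break, in the second reaction none is; both start from one molecule and end as more than one.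

The level is ωB97M-V/def2-TZVP on geometries from B3LYP-D3(BJ)/def2-SVP in the gas phase throughout; each barrier is counted from the minimum at the reactant end of the path. A frequency calculation at B3LYP-D3(BJ)/def2-SVP gives the zero-point and thermal terms; the temperature is 298.15 K. For the first reaction, in kcal/mol: 91.0 in electronic energy, 85.1 with zero-point energy, 85.0 as an enthalpy, 85.2 as a free energy (harmonic, 1 atm), 85.2 as a free energy (low modes after Grimme, 1 M). The second reaction's barrier in kcal/mol: electronic energy 89.8; with zero-point energy 86.7; enthalpy 86.4; free energy (harmonic, 1 atm) 87.3; free energy (low modes after Grimme, 1 M) 87.0. From 1 atm to 1 M neither free-energy barrier moves: in each reaction one species becomes one saddle point. The low modes' treatment after Grimme moves the first reaction's barrier by 0.0 and the second's by -0.3 kcal/mol in the last step, apart from the standard state.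

For the alcohol that gives dihydrogen and the amide that swaps partners, the calculation finds that in electronic energy the first reaction's barrier is the higher by 1.2 kcal/mol; in free energy (low modes after Grimme, 1 M) the second reaction's is, by 1.8 kcal/mol: the order has turned round. Set among other four-ring cases that move a hydrogen, the first reaction's zero-point step, -5.9 kcal/mol, lies below the first tenth of the 1,127 reactions from one molecule with a hydrogen among the atoms whose bonds form or break, whose changing bonds close a ring of four: median -3.7, first and last tenth -4.9 and -2.8 kcal/mol. Placed among its own kin, heavy atoms alone in the ring of four, the second reaction's zero-point step, -3.1 kcal/mol, lies between the first and the last tenth of the 2,894 reactions from one molecule with no hydrogen among the atoms whose bonds form or break, whose changing bonds close a ring of four: median -1.9, first and last tenth -3.3 and -0.8 kcal/mol. Between the hydrogen departure and the nitrogen exchange, zero-point energy shifts the first reaction's barrier by -5.9 and the second reaction's by -3.1 kcal/mol; 2.8 kcal/mol lies between the two steps, and the lower one is the first reaction's. Drawn out in full, the alcohol has eight bonds to hydrogen and the amide five; above 2,500 cm-1 the first reaction has eight modes in the reactant and six at the saddle point, the second five and five; in both the first count equals the number of bonds to hydrogen atoms. Taking the alcohol and the amide in turn, the modes above 2,500 cm-1 move the first reaction's barrier by -9.8 and the second's by -0.5 kcal/mol: the first reaction's part is the lower by 9.3 kcal/mol; all other modes together move the first's by +3.9 and the second's by -2.6 kcal/mol. As in 78 of 100 pairs of this kind, the reaction with a hydrogen among the atoms whose bonds form or break has the lower zero-point step. The modes above 2,500 cm-1 are the stretches of the bonds to hydrogen; in the first reaction the two bonds to hydrogen that break have no such stretch at the saddle point, and these stretches' zero-point energy comes off the barrier.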